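What has to happen to the bonds in `C1C[C:2](=[O+:6][O-:4])C1.N#CCC(CC#N)[SH:3]>>N#CCC(CC#N)[S:3][C:2]1([O:6][OH:4])CCC1`, and what does that reaction come to?

Two bonds have to be made, C2-S3 and O4-H3, and one has to be broken, S3-H3. The step drawn here, read from left to right, is an addition of the S-H bond of a single thiol molecule across a carbonyl oxide, computed in the gas phase. On the left, the carbonyl oxide is `[O-:4][O+:6]=[C:2]1CCC1`. Its carbon C2 is a member of a four-membered carbon ring and carries a double bond to O6. O6 bears a formal positive charge and is singly bonded to O4, the terminal oxygen, which bears a formal negative charge. The thiol partner is `N#CCC([SH:3])CC#N`. Its sulfur S3 holds H3 and stands on a carbon that carries two cyanomethyl groups.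

On the right there is one molecule, `N#CCC(CC#N)[S:3][C:2]1([O:6][OH:4])CCC1`. C2-S3 is a new bond, which gives the sulfur two carbon neighbours: C2 and the carbon with the two cyanomethyl groups. S3-H3 is lost, and H3 now stands on the terminal oxygen through the new bond O4-H3. C2-O6 drops to a single bond, and both formal charges of the carbonyl oxide are gone from the drawing. The oxygen pair on C2 has become a hydroperoxide group. The five named atoms now form one chain, running from S3 through C2, O6 and O4 to H3.

Geometries, harmonic frequencies and energies are all computed at B3LYP-D3(BJ)/def2-SVP in the gas phase; in this class two molecules become one; the two reaction energies told here are taken between the separate, relaxed molecules of the two sides, as the product side's energy less the reactant side's; 298.15 K, every species an ideal gas at 1 atm; the entropy term means minus the temperature times the entropy of the product side less that of the reactant side, so lost entropy shows as a plus. A correction of +18.5 kcal/mol leads from this step's reaction energy of -50.2 kcal/mol in electronic energy to -31.7 kcal/mol in free energy. The entropy term alone comes to +14.5 kcal/mol: the product is one molecule where two moved and turned freely, and that motion is now vibration; the remaining +4.0 kcal/mol of the correction comes from zero-point energy and thermal enthalpy. Over all 30,148 computed steps in which two molecules become one, whatever their class, none larger than 28 non-hydrogen atoms, the middle one of the corrections is +18.1 kcal/mol; four in five stay between +16.0 kcal/mol and +19.8 kcal/mol; for a step whose class is not counted, that gives the rule by the count of molecules: electronic reaction energy plus 18.1 kcal/mol, margin 2.1 kcal/mol. That count is mostly of cycloadditions, though, and a whole class of any kind can lie outside its margin, often at about 15 kcal/mol. +17.8 kcal/mol is the median correction of 92 counted steps of this one class; four in five of them lie from +17.0 kcal/mol to +19.1 kcal/mol; this step lies inside that range. On a further step of the class the estimate of the reaction energy in free energy is its electronic reaction energy plus 17.8 kcal/mol, with a margin of 1.3 kcal/mol, that range's farthest reach from its median, which covers at least four in five of the counted steps; the margins told here describe the correction's spread, not the reaction energy's accuracy. The rule by the count of molecules, worked on this step, gives -32.1 kcal/mol where the calculation has -31.7 kcal/mol: 0.4 kcal/mol apart, inside that rule's margin of 2.1 kcal/mol. The class's rule, worked likewise: -50.2 kcal/mol plus 17.8 kcal/mol gives -32.4 kcal/mol, and that lies 0.7 kcal/mol from the computed -31.7 kcal/mol, inside the class's margin of 1.3 kcal/mol; the nearer estimate is the one by the count of molecules.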